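`[H]/N=[C:3]1\[C:5](=O)[NH:7][CH2:9]1`

The bonds to be made and broken, among the labelled atoms C3, C5, N7 and C9, stand in the reaction `[H]/N=[C:3]1\[C:5](=O)[NH:7][CH2:9]1>>[NH:7]=[CH2:9].N=[C:3]=[C:5]=O`. Steps of two public data sets, computed anew, with the same pattern of forming, breaking and order-changing bonds between the same elements make up its class. The reactant is a four-membered lactam. Its ring runs from C3 to the carbonyl carbon C5, on to the ring nitrogen N7, on to the methylene carbon C9 and back to C3. Outside the ring, C3 carries a double bond to an imine nitrogen, and that nitrogen bears one hydrogen. C5 carries a double bond to oxygen. N7 bears one hydrogen, and C9 bears two. Two bonds of the ring break: C9-C3 and N7-C5. These two stand opposite each other in the ring and share no atom. The other two ring bonds also stand opposite each other: C5-C3 rises to a double bond, and C9-N7 rises to a double bond. No pair of atoms that was unbonded in the reactant becomes bonded, and every hydrogen stays on the atom that carries it. The imine nitrogen and the carbonyl oxygen keep their double bonds as drawn. At the saddle point the reacting atoms form a ring of four atoms. One molecule gives two. One product is methanimine, `[CH2:9]=[NH:7]`, with a new double bond between N7 and C9. The other is `N=[C:3]=[C:5]=O`, an unbranched chain of cumulated double bonds running from the imine nitrogen through C3 and C5 to the oxygen. Electronic energies in the gas phase, barriers from the minimum at the reactant end of the path; both levels on geometries from B3LYP-D3(BJ)/def2-SVP. 77.8 kcal/mol at M06-2X/def2-TZVP, 78.3 kcal/mol at ωB97M-V/def2-TZVP: this step's barrier moves by +0.5 kcal/mol between the two. Among the 85 steps of its class computed alike the median move is +0.6 kcal/mol; between -0.3 kcal/mol and +1.7 kcal/mol lie eight of ten: this step lies inside that span. For a next step of this class computed alike: add the class's median to the barrier at M06-2X/def2-TZVP and allow for 1.1 kcal/mol: in eight of ten or more of these steps the sum lay that near the barrier at ωB97M-V/def2-TZVP. For this step too the sum came within the allowance: 78.4 kcal/mol, 0.1 kcal/mol from its barrier at ωB97M-V/def2-TZVP; with nothing added the two barriers lie 0.5 kcal/mol apart; this step is itself among the 85 steps counted.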